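`CC(C)(C)[C:9]#[N+:6][CH2-:4].CS[C:1]#[CH:3]>>CS[C:1]1=[CH:3][CH2:4][N:6]=[C:9]1C(C)(C)C`

`CC(C)(C)[C:9]#[N+:6][CH2-:4].Cl[C:1]#[CH:3]>>CC(C)(C)[C:9]1=[N:6][CH2:4][CH:3]=[C:1]1Cl`

As drawn, from left to right, either reaction is a 1,3-dipolar cycloaddition of a nitrile ylide to an alkyne.

The methylthio member and the chloro member share one nitrile ylide: a chain of three atoms in which the methylene carbon C4, with a formal negative charge, is bonded to N6, with a formal positive charge, and N6 is triple-bonded to C9, which carries a tert-butyl group. Each member pairs this ylide with a terminal alkyne, whose triple bond joins C1 to C3; C3 carries a hydrogen atom. In both members two bonds form, C9-C1 and C4-C3, and no bond breaks as drawn. C1-C3, triple in the alkyne, stands as a double bond in the product, and N6 and C9, triple-bonded in the ylide, are double-bonded there. The formal charges of the ylide are absent from the product. The one group that changes sits on C1, an atom at which a new bond forms: a methylthio group, attached through sulfur, in the methylthio member, and a chlorine atom in the chloro member. Each product is a five-membered ring of four carbon atoms and one nitrogen atom, with two double bonds. In this ring the changed group and the tert-butyl group stand on the neighbouring atoms C1 and C9.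

One set of geometries, from B3LYP-D3(BJ)/def2-SVP, serves both levels; either member's barrier starts from the separated molecules; the numbers compared are electronic energies in the gas phase; a gap is called only where it is larger than 1.0 kcal/mol.

At M06-2X/def2-TZVP the calculation gives 4.0 kcal/mol for the methylthio member and 6.9 kcal/mol for the chloro member, a gap of 2.9 kcal/mol with the methylthio member as the lower.

The methylthio member's barrier stands at 3.3 kcal/mol and the chloro member's at 6.2 kcal/mol at ωB97M-V/def2-TZVP; the methylthio member's is the lower by 2.9 kcal/mol.

From M06-2X/def2-TZVP to ωB97M-V/def2-TZVP the methylthio member's barrier moves by -0.7 kcal/mol and the chloro member's by -0.7 kcal/mol; the gap, the chloro member's barrier less the methylthio member's, stays at +2.9 kcal/mol: unchanged to the tenth.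

Among 218 counted pairs that 239 reactions of the class form, the median size of a barrier's move is 0.4 kcal/mol, that of a gap's move 0.2 kcal/mol; 0.3 kcal/mol or less is the move of eight gaps in ten; the order that is called at M06-2X/def2-TZVP, in 131 pairs, stands at ωB97M-V/def2-TZVP in 126, is turned round in none and is too close to call in 5; the count takes in this pair too.

For a further pair of this class, take the gap at M06-2X/def2-TZVP as the estimate of the gap at ωB97M-V/def2-TZVP, usually to within 0.3 kcal/mol; a single barrier is another matter: its median move, 0.4 kcal/mol, is at least twice the gap's, 0.2 kcal/mol; what is counted is what the change of level does to a pair's gap, not the error of either level.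

The gap of this pair moves by 0.0 kcal/mol, which lies within the 0.3 kcal/mol that covers eight cases of ten; the order of the two holds, with the methylthio member the lower at M06-2X/def2-TZVP as at ωB97M-V/def2-TZVP.

How often such an estimate holds was counted on some computed cases of the class; for further cases it may hold less often.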